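The forecaster was shown the structures, the bonds that change, the level, the medium and what was asked. Energies, distances and bond orders along the path stayed hidden from it.

The reaction as drawn is `C[Si](C)(C)C[C:3](/[CH:1]=[N:5]/C)=[N+:4]=[N-:6]>>C[Si](C)(C)C[c:3]1[cH:1][n:5](C)[n:6][n:4]1`. As drawn, from left to right, this step is a ring closure of an alpha-diazoimine to a 1,2,3-triazole.

What can anyone read from that drawing? C3 bears the trimethylsilylmethyl group and stands between C1 and the diazo nitrogen N4, with N6 at the end of the diazo group. C1 is the imine carbon, doubly bonded to N5, and N5 carries a methyl group. The one bond marked as forming is N5-N6, so the chain closes on itself. The product is a five-membered ring with three adjacent nitrogen atoms. Three things still have to be known: how high the barrier stands, how long N5-N6 is at the transition state, and where that transition state lies on the path.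

The forecaster reasoned that the two ends of the chain would stand ready for bonding once the chain was suitably arranged. It expected the closure to be easy, with a strongly stabilized product at the end. It also expected some cost from freezing the rotation that brings the two ends together. The forecaster inferred that a closure so strongly downhill should have an early transition state. It expected N5-N6 to be still long at that point, beyond the bond of the finished ring.

How high, then, is the barrier? What follows is free energy (harmonic, 1 M) at ωB97M-V/def2-TZVP on geometries from B3LYP-D3(BJ)/def2-SVP in the gas phase wherever nothing else is named, with each barrier counted from the minimum at the reactant end of the path. The closure has to pass a barrier of 8.1 kcal/mol in free energy (harmonic, 1 M) above the minimum at the reactant end of the path at ωB97M-V/def2-TZVP//B3LYP-D3(BJ)/def2-SVP in the gas phase. The blind forecast of 14.0 kcal/mol for the barrier in free energy (harmonic, 1 M) above the minimum at the reactant end of the path at ωB97M-V/def2-TZVP//B3LYP-D3(BJ)/def2-SVP in the gas phase was 5.9 kcal/mol too high. The step as a whole carries a -27.6 kcal/mol reaction energy in free energy (harmonic, 1 M) between the minima at the two ends of the path at ωB97M-V/def2-TZVP//B3LYP-D3(BJ)/def2-SVP in the gas phase.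

Next, how long is N5-N6 at the saddle point? The optimised structures have N5-N6 measuring 1.34 Å at the product end of the path and N5-N6 measuring 2.28 Å at the transition state. The forecast of 2.05 Å for N5-N6 was 0.23 Å too short.

What remains is the look of the transition state. Charges are IAO charges and bond orders are Wiberg bond orders in the IAO basis, at B3LYP-D3(BJ)/def2-SVP. Do the two ends of the new bond carry different charges on the way there? The calculation has N5 with a charge of -0.30 e at the reactant end of the path and N5 with a charge of -0.27 e at the transition state. The other end shows N6 with a charge of -0.11 e at the reactant end of the path and N6 with a charge of -0.07 e at the transition state. And how far has each bond come? The new bond has an N5-N6 bond order of 0.31, and N5-N6 has covered 20% of the way to its product bond order. The remaining ring bonds show a C1-C3 bond order of 1.18, an N5-C1 bond order of 1.72 and an N4-N6 bond order of 2.18. Along the path the bonds change in one stage. The blind forecast that the transition state would be early holds: the transition state is early.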